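`C[C:6](c1ccc(O[C@@H]2OC[C@@H](O)[C@H](O)[C@H]2O)cc1)=[O:1].[RuH:5]<-1<-2<-3<-4<-5<-6([N](CC[NH2:3]6)S(=O)(C)=O)<-[cH]6[cH]1[cH]2[cH]3[cH]4[cH]56`

The sugar ring, the oxygen linking it to the benzene ring, and that benzene ring stay the same on both sides of the step, as do the methyl group on C6, the methanesulfonyl group and the ethylene bridge of the chelate on Ru5. The reacting pair is an aryl methyl ketone and a ruthenium hydride: `C[C:6](c1ccc(O[C@@H]2OC[C@@H](O)[C@H](O)[C@H]2O)cc1)=[O:1].[RuH:5]<-1<-2<-3<-4<-5<-6([N](CC[NH2:3]6)S(=O)(C)=O)<-[cH]6[cH]1[cH]2[cH]3[cH]4[cH]56>>C[C@@H:6](c1ccc(O[C@@H]2OC[C@@H](O)[C@H](O)[C@H]2O)cc1)[OH:1].[Ru:5]1<-2<-3<-4<-5<-6(<-[cH]7[cH]6[cH]2[cH]3[cH]4[cH]57)[N](S(=O)(=O)C)CC[NH:3]1`. Both geometries and energies were produced by a neural network potential, OrbMol v2. The ligands of Ru5 at the start include benzene and a mesylated ethylenediamine. The benzene sits side-on on Ru5 through all of its ring carbons, and the diamine holds Ru5 through both of its nitrogens, the sulfonylated one and N3. Ru5 also carries H5, and N3 carries H3 beside a further hydrogen that stays in place. On the ketone, C6 is double-bonded to O1 and attached to the methyl group and the aryl ring. The change drawn is a transfer of two hydrogens, one from ruthenium and one from nitrogen, to a carbonyl group. As the drawing has it, C6-H5 and O1-H3 form while Ru5-H5 and N3-H3 break. The product side shows a secondary alcohol, with C6 drawn as a single stereocentre, and a ruthenium complex whose N3 keeps one hydrogen.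

The drawing leaves several matters open. Do the two molecules stay apart or sit together at the ends of the step? At the start and at the end the two drawn molecules lie together as one complex. What can be said of the bond lengths at those ends? No bond lengths are given for the start and the end, as too few were checked. Do H5 and H3 cross in a single passage, or does an intermediate interrupt the transfer? The path runs through to the alcohol, and it is less sure that no ion pair, with the hydride alone moved, lies on the way behind a saddle point of its own. How far has each hydrogen travelled at the saddle point? The hydride still bridges metal and carbon at the saddle point, nearer to carbon, while the proton is on the move. C6-H5 is 1.22 Å at the saddle, and at the saddle point Ru5-H5 reads 1.87 Å. At the saddle point N3-H3 measures 1.20 Å, and at the transition state O1-H3 reads 1.29 Å. How straight are the paths of transfer? The angle Ru5-H5-C6 is 153° in the transition state, and the angle N3-H3-O1 measures 168° at the transition state. How do the ketone bond and the bond from Ru5 to N3 stand there? O1-C6 comes to 1.33 Å at the saddle point, and Ru5-N3 is 2.08 Å at the transition state.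

What does the passage cost? OrbMol v2 aims to copy ωB97M-V/def2-TZVPD; a small network trained at that level on like steps corrected its electronic energies. Zero-point energy is missing from the electronic energies, and a hydrogen moves in this step. The zero is the starting minimum, with gas-phase electronic energy. The forward step then faces a 17.8 kcal/mol barrier. A single arrangement and conformer of the partners was followed, and a lower one may exist. The second minimum sits 4.1 kcal/mol above the first, which leaves 13.7 kcal/mol for the reverse step.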